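Reading `[H]/N=[C:1]1/C[C:8]1(C)[NH:3]C.[NH:7]=[CH2:2]>>[H]/N=[C:1](/C/[C:8](C)=[N:3]/C)[CH2:2][NH2:7]` as a synthetic chemist, I begin with the bookkeeping: C2-C1 and N7-H3 have to form, and C1-C8 and N3-H3 have to break. H3 leaves N3 and ends up on N7. The carbons C1 and C8 and the methylene between them make a three-membered ring as drawn, and that ring opens when C1-C8 breaks. C8-N3 rises to a double bond, which gives an imine at C8 with the methyl group on N3. C2-N7 drops to a single bond, which leaves a primary amine on C2. The product is an open chain with C2 and N7 built in.

At the saddle point the reacting atoms C1, C2, N7, H3, N3 and C8 form a ring of six atoms. That saddle point and the minima on both sides were optimised at B3LYP-D3(BJ)/def2-SVP in the gas phase. Every other level here is a single point on those structures.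

What does it cost to reach that saddle point? And how far does the figure differ from level to level? Unless something else is named, an energy here is an electronic energy at B3LYP-D3(BJ)/def2-SVP in the gas phase, and a barrier is counted from the separated molecules.

Take the shifts before any barrier, with the dispersion term to begin with. At B3LYP-D3(BJ)/def2-SVP, in electronic energy, the D3(BJ) dispersion term lowers the barrier, counted from the separated molecules, by 6.1 kcal/mol. Next comes the change of both functional and basis set. In electronic energy in the gas phase, the change from B3LYP-D3(BJ)/def2-SVP to M06-2X/def2-TZVP//B3LYP-D3(BJ)/def2-SVP raises the barrier, counted from the separated molecules, by 9.6 kcal/mol.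

A barrier quoted for this step belongs to its level, and I note each one down with the level's name beside it. For this step, keeping the structures of the saddle point and of the minima on both sides as B3LYP-D3(BJ)/def2-SVP gave them, the barrier in electronic energy above the separated molecules in the gas phase is 20.4 kcal/mol at B3LYP-D3(BJ)/def2-SVP, 26.5 kcal/mol at B3LYP/def2-SVP and 30.0 kcal/mol at M06-2X/def2-TZVP.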